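The bonds to be made and broken are read from `Br[C:5]#[N+:4][O-:6].C1C[C:1](=[O:9])C1>>Br[C:5]1=[N:4][O:6][C:1]2(CCC2)[O:9]1`. The step drawn here, read from left to right, is a 1,3-dipolar cycloaddition of a nitrile oxide to a carbonyl group. On the left stands the nitrile oxide `[O-:6][N+:4]#[C:5]Br`: its carbon C5 carries a bromine atom and is triple-bonded to N4, which bears a formal positive charge, and N4 is singly bonded to O6, which bears a formal negative charge. Its partner `[O:9]=[C:1]1CCC1` is cyclobutanone, a four-membered carbon ring with C1 as the carbonyl carbon and O9 as the carbonyl oxygen. On the right stands `Br[C:5]1=[N:4][O:6][C:1]2(CCC2)[O:9]1`, which has no formal charges. Two bonds form, C5-O9 and O6-C1, and no link between two atoms is lost. C5-N4 is drawn double on the product side, and O9-C1 drops to a single bond. The new five-membered ring runs through C5, N4, O6, C1 and O9. Its atom C1 also belongs to the four-membered ring and carries two methylene groups of that ring, while C5 carries the bromine atom. All energies are electronic energies in the gas phase; by reaction energy is meant the difference between the separate, relaxed molecules of the two sides; the two levels differ in how the energy is computed, not in the structures: the geometries are those of B3LYP-D3(BJ)/def2-SVP. This step's reaction energy reads -30.4 kcal/mol at B3LYP/def2-SVP and -35.0 kcal/mol at B3LYP-D3(BJ)/def2-SVP; the shift is -4.6 kcal/mol. Among the 73 steps counted for this class, the shift has a median of -5.1 kcal/mol, eight of ten from -5.7 kcal/mol to -4.2 kcal/mol; this step is among those counted and lies inside that span. On a further step of the class, the estimate of the reaction energy at B3LYP-D3(BJ)/def2-SVP is the value at B3LYP/def2-SVP less 5.1 kcal/mol, allowing 0.9 kcal/mol (how far that span reaches from its median); it is the shift's spread that the margin measures: how near either level comes to the true value is another matter. On this step: -30.4 kcal/mol less 5.1 kcal/mol gives -35.5 kcal/mol; at B3LYP-D3(BJ)/def2-SVP the calculation gives -35.0 kcal/mol; the two values lie 0.5 kcal/mol apart, inside the margin. On the same geometries the more reliable ωB97M-V/def2-TZVP gives this step a reaction energy of -43.3 kcal/mol.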